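`C/[CH:1]=[CH:5]/[CH:9]=[CH2:4].O=C(C(F)(F)F)[CH:7]=[CH2:8]`

One position varies in this series: the group on C1 of the diene, and the groups tried there are methyl, chloro, nitro and cyano. The four dienes, in that order, are `C=C/C=C/C`, `C=C/C=C/Cl`, `C=C/C=C/[N+](=O)[O-]` and `C=C/C=C/C#N`. Each one meets the same reactant, `C=CC(=O)C(F)(F)F`. The methyl case, written out with labels, is `C/[CH:1]=[CH:5]/[CH:9]=[CH2:4].O=C(C(F)(F)F)[CH:7]=[CH2:8]>>C[C@@H:1]1[CH:5]=[CH:9][CH2:4][C@@H:7](C(=O)C(F)(F)F)[CH2:8]1`, and its product is `C[C@@H]1C=CC[C@@H](C(=O)C(F)(F)F)C1`.

The labels run the same way in all four members. C1 carries the varied group, C5 and C9 are the inner carbons of the diene, and C4 is its methylene end. On the other reactant, C7 bears the carbonyl carbon and C8 is the methylene end.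

What is shared: two bonds form, C4-C7 and C1-C8. Both are new carbon-carbon bonds, and they close the ring C1, C5, C9, C4, C7, C8. C9-C5 rises to a double bond. C4-C9 drops to a single bond, and so do C5-C1 and C7-C8. As drawn, nothing breaks outright. At the transition state the reacting atoms form a ring of six atoms in every member.

What differs sits directly on a reacting atom. C1 is one end of the diene and takes the new bond to C8. The other end, C4, carries the same two hydrogens everywhere, three bonds along the chain from C1. Sorting the groups as drawn, by the atom that joins them to C1: methyl and cyano are attached through carbon, chloro through chlorine, nitro through nitrogen. Sorting them by their bonds instead: methyl and chloro have single bonds alone, while nitro and cyano carry multiple bonds. The nitro group also has formal charges, plus on nitrogen and minus on one oxygen.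

Open questions for later me. How high is the barrier for each group? What else changes from member to member along with it: the reaction energy, the two distances, the charges?

Energies first, and the convention for them: unless something else is named, an energy here is an electronic energy at ωB97M-V/def2-TZVP on geometries from B3LYP-D3(BJ)/def2-SVP in the gas phase, and a barrier is counted from the separated molecules. Each member's transition state is the exo one; the endo paths are not compared here. Starting with the two groups drawn with single bonds alone, the barrier in electronic energy above the separated molecules at ωB97M-V/def2-TZVP//B3LYP-D3(BJ)/def2-SVP in the gas phase for the methyl member, 14.5 kcal/mol, and that for the chloro member, 15.4 kcal/mol, are about the same. Stepping across to the nitro member, the barrier in electronic energy above the separated molecules at ωB97M-V/def2-TZVP//B3LYP-D3(BJ)/def2-SVP in the gas phase for the chloro member, 15.4 kcal/mol, and that for the nitro member, 15.5 kcal/mol, are about the same. Then the cyano member comes in: the barrier in electronic energy above the separated molecules at ωB97M-V/def2-TZVP//B3LYP-D3(BJ)/def2-SVP in the gas phase for the nitro member, 15.5 kcal/mol, and that for the cyano member, 16.5 kcal/mol, are about the same. Over the whole set, the calculation has a range of 2.0 kcal/mol between the lowest and the highest value of the barrier in electronic energy above the separated molecules at ωB97M-V/def2-TZVP//B3LYP-D3(BJ)/def2-SVP in the gas phase in the series.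

Now the reaction energy, the first quantity to set beside those barriers: in rising order of the reaction energy in electronic energy between the separate, relaxed molecules of the two sides at ωB97M-V/def2-TZVP//B3LYP-D3(BJ)/def2-SVP in the gas phase: the chloro member, -48.1 kcal/mol, and the nitro member, -47.8 kcal/mol, about the same; the methyl member, -45.3 kcal/mol; the cyano member, -43.7 kcal/mol.

Next the geometry of the saddle point, and charges after it. For both, bond orders are Wiberg bond orders in the IAO basis and charges are IAO charges, at B3LYP-D3(BJ)/def2-SVP. Where on the path does the saddle point lie? The transition state is early in all four members.

Which of the two new bonds has come further? The group stands on C1, the carbon of C1-C8, and C4-C7 is the bond away from it. Take C4-C7 on its own: in rising order of the length of C4-C7 at the transition state: the cyano member, 2.39 Å; the nitro member, 2.46 Å; the chloro member, 2.52 Å, and the methyl member, 2.53 Å, about the same.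

And C1-C8? The optimised structures have a C1-C8 distance of 2.05 Å at the transition state of the methyl member, a C1-C8 distance of 2.06 Å at the transition state of the chloro member and a C1-C8 distance of 2.09 Å at the transition state of the nitro member. At the transition state of the methyl member, C1-C8 is further along than C4-C7, and at the transition state of the chloro member, C1-C8 is further along than C4-C7. At the transition state of the nitro member, C1-C8 is further along than C4-C7. The cyano case gets its own line: C1-C8 at the transition state of the cyano member, 2.12 Å, is shorter than C4-C7, 2.39 Å.

Last quantity: the charge on the carbon that carries the group. In the computed structures, in rising order of the charge on C1 at the transition state: the cyano member, -0.16 e; the chloro member, -0.11 e; the methyl member, -0.08 e, and the nitro member, -0.08 e, about the same.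

What about the far end of the diene, C4, with its two hydrogens? There the structures carry a charge of -0.24 e on C4 at the transition state of the methyl member and a charge of -0.24 e on C4 at the transition state of the chloro member, then a charge of -0.22 e on C4 at the transition state of the nitro member and a charge of -0.22 e on C4 at the transition state of the cyano member.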